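Notes for later. Bonds to make and break in `COC(=O)[N-:3]/[N+:1](C)=[N:5]/C.COC(=O)[CH:7]=[CH2:4]>>COC(=O)[N:3]1[N:1](C)[N:5](C)[CH2:4][C@@H:7]1C(=O)OC`: N5-C4 and N3-C7 form, N5-N1 drops to a single bond, and C4-C7 drops to a single bond. As drawn, from left to right, this step is a 1,3-dipolar cycloaddition of an azimine to an alkene. One reactant, the azimine, is an open chain of three nitrogens with N1 in the middle. N3, at one end, carries the formal negative charge and a methoxycarbonyl group. N1 carries the formal positive charge and a methyl group. N5, at the other end, is double-bonded to N1 and carries a methyl group of its own. The other reactant is methyl acrylate: C4 is the methylene end of its double bond, with two hydrogens, and C7 bears one hydrogen and a methoxycarbonyl group. The product is a five-membered ring of N3, N1, N5, C4 and C7, with three nitrogens in a row and two carbons, and it carries no formal charge. The two methoxycarbonyl groups end up on neighbouring ring atoms, N3 and C7, and the two methyl groups on neighbouring ring atoms, N1 and N5. C7 is a stereocentre, drawn as one enantiomer. A solvent model enters by single points alone, on the geometries optimised in the gas phase; barriers are told in electronic energy, at B3LYP-D3(BJ)/def2-SVP; as its zero a barrier has the separated molecules. This step's barrier is 3.1 kcal/mol in the gas phase and 4.8 kcal/mol in a conductor-like polarizable continuum model of toluene, and the shift is +1.7 kcal/mol. In the class as counted, 203 steps, the median of the shifts is +2.3 kcal/mol, and +1.0 kcal/mol to +3.5 kcal/mol is the span of eight in ten; this step, itself counted, lies within that span. As for a further step of this class, add 2.3 kcal/mol to its barrier in the gas phase to estimate the one in the conductor-like model of toluene; the margin on that is 1.3 kcal/mol, the farthest that the span runs from its median; the margin speaks of the shift alone and leaves open whether the continuum model is right; more than half of the median shift is margin here (1.3 kcal/mol of 2.3 kcal/mol): the direction carries to a further step, the size much less so. With this step's own numbers the rule reads 3.1 kcal/mol plus 2.3 kcal/mol, or 5.4 kcal/mol; in the conductor-like model of toluene the calculation finds 4.8 kcal/mol; the gap, 0.6 kcal/mol, lies inside the margin; without the 2.3 kcal/mol of the rule the gap is 1.7 kcal/mol. The path computed for this step runs through the exo saddle point. On the same geometries the more reliable ωB97M-V/def2-TZVP gives this step a gas-phase barrier of 10.7 kcal/mol.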